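We begin with what the forecaster could see: the structures, the bonds that change, the level and the medium. Every number from the calculation stayed hidden from it. So let us put the step on the board as it was drawn: `FC(F)(F)[C:2]([CH:4]=[CH2:8])=[CH2:1].O=C[C:3](F)=[CH2:7]>>O=C[C@:3]1(F)[CH2:8][CH:4]=[C:2](C(F)(F)F)[CH2:1][CH2:7]1`.

As drawn, from left to right, this step is a Diels-Alder reaction.

Partner A is `[CH2:8]=[CH:4][C:2](=[CH2:1])C(F)(F)F`, which bears C1, C2, C4 and C8, and partner B is `[CH2:7]=[C:3](F)C=O`, which bears C3 and C7.

Let us read the drawing slowly. C3 carries the fluorine and the formyl group, C2 carries the trifluoromethyl group, and C1, C7 and C8 are methylene ends. Two bonds form, C1-C7 and C8-C3, and the product holds a ring of six carbons. C4-C2 rises to a double bond. C8-C4 drops to a single bond, as do C2-C1 and C3-C7.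

Now we follow the forecaster from those structures. The forecaster reasoned that the trifluoromethyl group on C2 would drain electron density from partner A. It reasoned that the fluorine and the aldehyde on C3 would pull density from partner B as well. The forecaster concluded that a pairing of two electron-poor partners would raise the barrier. The forecaster argued that C7, the unsubstituted end, would be the more accessible and more polarized site. It expected C1-C7 to be clearly more developed at the transition state than C8-C3, the bond to the carbon carrying both substituents. The forecaster judged that the reaction would be neither strongly exothermic nor strongly polar. The forecaster concluded that the transition state would sit midway along the path.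

With that reasoning on the board, we turn to the calculation. Unless something else is named, an energy here is an electronic energy at ωB97M-V/def2-TZVP on geometries from B3LYP-D3(BJ)/def2-SVP in the gas phase and a barrier is counted from the separated molecules.

How high is the climb? The calculation gives a barrier of 16.3 kcal/mol above the separated molecules, in electronic energy at ωB97M-V/def2-TZVP//B3LYP-D3(BJ)/def2-SVP in the gas phase. The blind forecast of 24.0 kcal/mol for the barrier in electronic energy above the separated molecules at ωB97M-V/def2-TZVP//B3LYP-D3(BJ)/def2-SVP in the gas phase came out 7.7 kcal/mol too high.

And what lies at the bottom on the other side? Here we come to a reaction energy of -52.6 kcal/mol between the separate, relaxed molecules of the two sides, in electronic energy at ωB97M-V/def2-TZVP//B3LYP-D3(BJ)/def2-SVP in the gas phase. At this level, the reaction is more exothermic than the forecaster expected.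

Let us go back up to the saddle point and look at its shape. The transition state we are studying is endo, with formyl as the reference group, and its reacting atoms form a ring of six atoms.

We take the new bonds one at a time. The optimised structure has a C8-C3 distance of 2.60 Å at the transition state. The forecast of 2.45 Å for C8-C3 came out 0.15 Å too short, which counts as a hit.

The same structure has a C1-C7 distance of 2.06 Å. The forecast of 2.15 Å for C1-C7 came out 0.09 Å too long, which counts as a hit.

For scale, the finished ring has a C8-C3 distance of 1.55 Å at the product end of the path and a C1-C7 distance of 1.53 Å.

Next we draw the frontier orbitals beside each other. Partner A offers the HOMO of partner A at -7.2 eV at B3LYP-D3(BJ)/def2-SVP and the LUMO of partner A at -1.5 eV at B3LYP-D3(BJ)/def2-SVP. Partner B offers the HOMO of partner B at -7.7 eV at B3LYP-D3(BJ)/def2-SVP and the LUMO of partner B at -2.3 eV at B3LYP-D3(BJ)/def2-SVP. The gap from the HOMO of partner A to the LUMO of partner B at B3LYP-D3(BJ)/def2-SVP, 4.9 eV, is smaller than the gap from the HOMO of partner B to the LUMO of partner A at B3LYP-D3(BJ)/def2-SVP, 6.1 eV.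

Does charge pass between the partners at the saddle point? We fix our terms here: the charges are IAO charges and the bond orders are of Wiberg's kind, in the IAO basis, at B3LYP-D3(BJ)/def2-SVP. In the calculation, partner A has given up 0.07 e of charge at the transition state, and partner B has taken up 0.07 e of charge at the transition state.

Now we ask how far each bond has travelled. For the new bonds the saddle point carries a bond order of 0.19 for C8-C3 at the transition state and a bond order of 0.45 for C1-C7. Along the carbon chain of partner A the structure carries a bond order of 1.31 for C4-C2, a bond order of 1.61 for C8-C4 and a bond order of 1.42 for C2-C1. On partner B stands a bond order of 1.43 for C3-C7.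

Expressed as progress, C8-C3 has covered 19% of the way to its product bond order, and C1-C7 has covered 45% of the way to its product bond order. The two forming bonds have made 32% of their change in bond order on average.

The path runs in one stage, and along the path C8-C3 lags behind C1-C7.

So where on the path does the saddle point stand? The blind forecast that the transition state would be central does not hold: this is an early transition state.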